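Two bonds have to be made in `CO[C:2]([CH:7]=[CH2:3])=[CH2:6].O=C1C[C:4](=[CH2:9])C(=O)O1>>CO[C:2]1=[CH:7][CH2:3][CH2:9][C@@:4]2(CC(=O)OC2=O)[CH2:6]1`: C3-C9 forms between a methylene end of the diene and the methylene end of the dienophile, and C6-C4 forms between the other methylene end of the diene and the substituted alkene carbon of the dienophile. The diene is an open chain of four carbons, C6, C2, C7 and C3, with its double bonds at C2-C6 and C3-C7 and a methoxy group on the inner carbon C2. The dienophile is itaconic anhydride, a five-membered ring of four carbons and one oxygen, in which the ring oxygen joins two carbonyl groups. Its ring carbon C4 carries the methylene carbon C9 by a double bond outside the ring, and C4 stands between a carbonyl carbon and a ring methylene group. No bond is cut outright: C3-C7, C2-C6 and C9-C4 each drop to a single bond, and C7-C2 rises to a double bond. A new ring of six carbons now runs through C2, C7, C3, C9, C4 and C6, and C4 bears four carbon neighbours and belongs to both rings.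

Of this reaction's class 50 reactions are computed by us and summarised on a card (the numbers of one class's reactions, counted together); each is, as drawn, a Diels-Alder reaction; these reactions all pair itaconic anhydride or a monosubstituted alkene with a 1-substituted or 2-substituted open-chain diene, or a 1,1-disubstituted alkene with a 2-substituted one; for each the path counted is the one that puts the dienophile's carbonyl group on its double bond exo (away from the diene's inner carbons) and places the carbon that bears it 1,3 to the diene's substituted carbon on the new ring. Measured from the separated molecules, every barrier here is an electronic energy at ωB97M-V/def2-TZVP//B3LYP-D3(BJ)/def2-SVP in the gas phase. On the card the middle eight tenths of the barriers run from 15.3 kcal/mol to 22.0 kcal/mol, around a median of 16.7 kcal/mol. As an estimate for a member left out, the median of the others has a mean absolute error of 2.0 kcal/mol; for 72% of the members it lies within two kcal/mol. The estimate for this reaction is 16.7 kcal/mol: the median of the members beside it. This reaction's calculated barrier is 17.2 kcal/mol. The range of eight in ten of the card's barriers has this one inside it. The estimate came out 0.5 kcal/mol too low, a miss smaller than the card's mean error of 2.0 kcal/mol. For the two forming bonds the card keeps two counts: one of the shorter and one of the longer in each reaction; at the saddle point, for the shorter forming bond (C3-C9 here) eight of ten of the card's reactions have 2.05 Å to 2.13 Å, the card estimates 2.10 Å, and the calculation gives 2.03 Å; for the longer forming bond (C6-C4 here) eight of ten of the card's reactions have 2.39 Å to 2.50 Å, the card estimates 2.45 Å, and the calculation gives 2.47 Å.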